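`CO[C@@:1]1(C)[O:4][O:8][O:9][CH2:7]1`

Bonds to be made and broken, by label: C1-C7, O8-O9, C1-O4 and O9-C7, as read from `CO[C@@:1]1(C)[O:4][O:8][O:9][CH2:7]1>>[O:9]=[CH2:7].CO/[C:1](C)=[O+:4]/[O-:8]`. The step drawn here, read from left to right, is a cycloreversion of a primary ozonide to a carbonyl oxide and a carbonyl compound.

The reactant is `CO[C@@:1]1(C)[O:4][O:8][O:9][CH2:7]1`, a saturated five-membered ring. Going round it, the atoms run C1, O4, O8, O9, C7 and back to C1, which gives three oxygens in a row and two carbons bonded to each other. C1 carries the ring atoms O4 and C7, plus a methoxy group and a methyl group. Those are four different groups, so C1 is a stereocentre, and the drawing fixes its configuration. C7 is a methylene carbon between C1 and O9. Nothing in the reactant carries a formal charge.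

Two bonds break in this step: C1-C7, the carbon-carbon bond of the ring, and O8-O9, the bond from the middle oxygen to the oxygen on the methylene side. No bond forms between atoms that were apart. Two bonds already present in the ring change order instead: C1-O4 rises to a double bond, and O9-C7 rises to a double bond. Each of O8 and O9 is left with one neighbour, O8 on O4 and O9 on C7. The methoxy and methyl groups keep all their bonds.

What is new is two separate molecules in place of the ring. One is formaldehyde, `[CH2:7]=[O:9]`, made of C7 and O9 with the two hydrogens of the methylene carbon. The other is the open chain `CO/[C:1](C)=[O+:4]/[O-:8]`, in which O4 bears a formal positive charge and O8 a formal negative charge. C1 now has three neighbours and is no stereocentre, and the drawing places the methoxy oxygen trans to O8 across the new double bond.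

Both barriers count from the reactant at its lowest located minimum, at B3LYP-D3(BJ)/def2-SVP, with geometries and harmonic frequencies of that level, as an ideal gas at 298.15 K and 1 atm; in this class one molecule passes through the saddle point. The Gibbs free energy of activation is the electronic barrier plus the changes in zero-point energy and thermal enthalpy, plus the entropy term, which is minus the temperature times the change in entropy. The barrier goes from 14.9 kcal/mol in electronic energy to 13.1 kcal/mol in free energy: by -1.8 kcal/mol. By itself the entropy term is -0.1 kcal/mol: on one molecule's way to the saddle point, translation and nearly all rotation stay as they were. 32 reactions of the class are counted: their median correction is -2.1 kcal/mol, and four of five run from -2.5 kcal/mol to -1.6 kcal/mol; here it lies inside that range. A margin of 0.5 kcal/mol around the electronic barrier less 2.1 kcal/mol took in at least four in five of these reactions: keep it for a further reaction. What the median correction gives here, 12.8 kcal/mol, misses the computed 13.1 kcal/mol by 0.3 kcal/mol: inside the margin.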